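Look at the molecule on the board, `N#Cc1ccc([C@@H:4]2[CH2:6][C:2](=O)[O:1]2)cc1`, and read what sits where. You have a four-membered ring made of the oxygen O1, the carbonyl carbon C2, the methylene carbon C6 and the carbon C4. C4 carries an aryl ring, and that aryl ring bears a cyano group opposite the point of attachment. C2 carries the carbonyl oxygen outside the ring. The products are an alkene, `[CH2:6]=[CH:4]c1ccc(C#N)cc1`, and carbon dioxide, `O=[C:2]=[O:1]`. What has to happen to the ring? C4-O1 breaks and C6-C2 breaks. C6-C4 rises to a double bond, and O1-C2 rises to a double bond.

Before any number, hear what a forecaster made of the drawing alone. The forecaster reasoned that the two breaking bonds are not equivalent. It reasoned that the aryl ring on C4 could spread out the positive charge that would develop at C4 as the bond to oxygen lengthens. The carbon-carbon bond was thought to have no comparable push until the other bond had opened. So the forecaster expected C4-O1 to change before C6-C2. The forecaster pictured a passage through a charge-separated region without a true minimum, and it thought of this as two stages through a single transition state. With one bond gone and the other still there, the transition state should be central in the forecaster's view. The forecaster thought the cyano group would weaken the help given to the benzylic charge, so the barrier should be raised somewhat. On that reasoning it guessed a value for the barrier.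

Now walk the path with me from the reactant end. Two conventions for everything below: what follows is electronic energy at B3LYP-D3(BJ)/def2-SVP in the gas phase wherever nothing else is named, with each barrier counted from the minimum at the reactant end of the path, and by bond order is meant the Wiberg bond order in the IAO basis.

Where do the ring atoms stand at the start of the stretch? Keep your eye on the two bonds that are to go: at 2% of the stretch of the path in which the bonds change the electronic energy at B3LYP-D3(BJ)/def2-SVP in the gas phase is 7.6 kcal/mol above the minimum at the reactant end of the path, with C6-C2 at 1.52 Å (bond order 0.94), C4-O1 at 1.63 Å (0.81).

What should you look at next? Go on toward the top of the profile and ask again how long each of the two bonds is and what order it has. There, at 49% of that stretch the energy is 32.6 kcal/mol, with C6-C2 at 1.66 Å (bond order 0.75), C4-O1 at 2.17 Å (0.31).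

Where is the top itself? In the calculation the transition state lies at 57% of the stretch of the path in which the bonds change. As to its position among the bond changes, the blind forecast that the transition state would be central holds: judged by how far the bond changes have come, the transition state is central.

Do the two bonds go as a pair or one after the other? The sequence: the forecast that C4-O1 would change before C6-C2 along the path holds: along the path C6-C2 lags behind C4-O1.

And how many stages does the path have? The forecast that the path would run in two stages does not hold: the path has a single stage.

How high is the climb? The path's own profile has a 34.0 kcal/mol barrier in electronic energy above the minimum at the reactant end of the path at B3LYP-D3(BJ)/def2-SVP in the gas phase. A single-point energy on the same geometries yields a 41.2 kcal/mol barrier in electronic energy above the minimum at the reactant end of the path at ωB97M-V/def2-TZVP//B3LYP-D3(BJ)/def2-SVP in the gas phase. For the height, the blind forecast of 36.0 kcal/mol for the barrier in electronic energy above the minimum at the reactant end of the path at B3LYP-D3(BJ)/def2-SVP in the gas phase lies 2.0 kcal/mol over the calculated value and counts as a hit.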